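`COC[C:1](=O)[O:8]/[CH:9]=[CH:7]\[CH:3]=[N:5]\C`

N5-C1 has to be made and O8-C1 has to be broken in `COC[C:1](=O)[O:8]/[CH:9]=[CH:7]\[CH:3]=[N:5]\C>>COC[C:1](=O)[N:5](C)/[CH:3]=[CH:7]\[CH:9]=[O:8]`. As drawn, from left to right, this step is a 1,5-shift of an acyl group from oxygen to nitrogen.

What is the molecule on the left of the arrow? It is an enol ester that is also an imine. The carbonyl carbon C1 is bonded to O8, and O8 to C9. In the chain from C9 through C7 and C3 to N5, C7-C9 is a double bond with O8 and C3 drawn cis across it, C3-C7 is a single bond, and N5-C3 is the double bond of the imine.

What is the molecule on the right? It is an amide. C1 is its carbonyl carbon, N5 its nitrogen, and the chain on N5 has the aldehyde carbon C9 at its other terminus, with O8 as the aldehyde oxygen.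

What changes along the chain? N5-C3 drops to a single bond, C3-C7 rises to a double bond with N5 and C9 drawn cis across it, C7-C9 drops to a single bond, and C9-O8 rises to a double bond.

What sits at the reacting atoms? C1 carries a carbonyl oxygen and a methoxymethyl group, and N5 carries a methyl group. C3, C7 and C9 each carry one hydrogen.

All energies are electronic energies in the gas phase; only the level of the energy changes: the geometries are those of B3LYP-D3(BJ)/def2-SVP; each reaction energy is taken between the reactant and the product, each at its lowest located minimum.

This step's reaction energy reads -5.7 kcal/mol at B3LYP/def2-SVP and -9.2 kcal/mol at B3LYP-D3(BJ)/def2-SVP; the shift is -3.5 kcal/mol.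

Within the class, over 156 counted steps, the shift has a median of -2.9 kcal/mol, eight of ten from -5.6 kcal/mol to -1.0 kcal/mol; among those counted, this step lies inside that span.

For a further step in this class, the class's rule gives its reaction energy at B3LYP-D3(BJ)/def2-SVP as the one at B3LYP/def2-SVP less 2.9 kcal/mol, usually to within 2.7 kcal/mol, that span's farthest reach from its median; that margin is on the change of level alone.

Worked on this step, -5.7 kcal/mol less 2.9 kcal/mol makes -8.6 kcal/mol; the value computed at B3LYP-D3(BJ)/def2-SVP is -9.2 kcal/mol; the difference, 0.6 kcal/mol, is inside the margin.

How often such an estimate holds was counted on some computed cases of the class; for further cases it may hold less often.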